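Start with silicon in this reaction: `O=[N+]([O-])c1ccc([SiH2:8][CH2:4][C:2]#[N:7])cc1>>O=[N+]([O-])c1ccc([SiH2:8][N:7]=[C:2]=[CH2:4])cc1`. On the left, Si8 carries two hydrogens and a benzene ring with a nitro group at the opposite ring position, and its remaining bond goes to the methylene carbon C4. Next to C4 stands C2, the carbon of the cyano group, and N7 is the nitrogen at the end of that group. What has to change? On the right, Si8 sits on N7 and C4 is a methylene end, so Si8-C4 breaks and Si8-N7 forms. C4-C2 rises to a double bond, and C2-N7, triple on the left, is double on the right. The step drawn here, read from left to right, is a 1,3 shift of silicon from carbon to nitrogen in alpha-silyl nitriles.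

Where does the saddle point come from? It and the minima on both sides were optimised at B3LYP-D3(BJ)/def2-SVP in the gas phase, and every other level you meet here is a single point on those geometries. Two questions are open for you now. How high is the barrier at each level? And how far does each single point stand from the geometry's own level? For all that comes next, barriers are counted from the reactant at its lowest located minimum; unless something else is named they are given in electronic energy, in the gas phase, at B3LYP-D3(BJ)/def2-SVP.

So how high is the barrier? On the geometries optimised at B3LYP-D3(BJ)/def2-SVP, the saddle point's and those of the minima on both sides, the barrier in electronic energy above the reactant at its lowest located minimum in the gas phase comes to 54.6 kcal/mol at B3LYP-D3(BJ)/def2-SVP, 53.2 kcal/mol at B3LYP-D3(BJ)/6-31G(d), 51.9 kcal/mol at B3LYP-D3(BJ)/def2-TZVP, 52.4 kcal/mol at M06-2X/6-31G(d), 51.3 kcal/mol at ωB97M-V/def2-TZVP and 53.2 kcal/mol at ωB97X-D/def2-TZVP.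

What about the product side of the step? At the geometry's own level, the step carries an 8.4 kcal/mol reaction energy between the reactant and the product, each at its lowest located minimum, in electronic energy at B3LYP-D3(BJ)/def2-SVP in the gas phase. Next come a 10.8 kcal/mol reaction energy between the reactant and the product, each at its lowest located minimum, in electronic energy at B3LYP-D3(BJ)/6-31G(d)//B3LYP-D3(BJ)/def2-SVP in the gas phase and a 7.0 kcal/mol reaction energy between the reactant and the product, each at its lowest located minimum, in electronic energy at B3LYP-D3(BJ)/def2-TZVP//B3LYP-D3(BJ)/def2-SVP in the gas phase. The list goes on with a 12.4 kcal/mol reaction energy between the reactant and the product, each at its lowest located minimum, in electronic energy at M06-2X/6-31G(d)//B3LYP-D3(BJ)/def2-SVP in the gas phase. It closes with a 9.9 kcal/mol reaction energy between the reactant and the product, each at its lowest located minimum, in electronic energy at ωB97M-V/def2-TZVP//B3LYP-D3(BJ)/def2-SVP in the gas phase and a 9.7 kcal/mol reaction energy between the reactant and the product, each at its lowest located minimum, in electronic energy at ωB97X-D/def2-TZVP//B3LYP-D3(BJ)/def2-SVP in the gas phase.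

Now back to the barrier, and to the second question. Take the five single points in the order you have just seen. For the first one, set against B3LYP-D3(BJ)/def2-SVP, B3LYP-D3(BJ)/6-31G(d)//B3LYP-D3(BJ)/def2-SVP lowers the barrier, counted from the reactant at its lowest located minimum, by 1.4 kcal/mol, both in electronic energy in the gas phase. For the second, set against B3LYP-D3(BJ)/def2-SVP, B3LYP-D3(BJ)/def2-TZVP//B3LYP-D3(BJ)/def2-SVP lowers the barrier, counted from the reactant at its lowest located minimum, by 2.7 kcal/mol, both in electronic energy in the gas phase. Moving to the third, set against B3LYP-D3(BJ)/def2-SVP, M06-2X/6-31G(d)//B3LYP-D3(BJ)/def2-SVP lowers the barrier, counted from the reactant at its lowest located minimum, by 2.2 kcal/mol, both in electronic energy in the gas phase. For the fourth, set against B3LYP-D3(BJ)/def2-SVP, ωB97M-V/def2-TZVP//B3LYP-D3(BJ)/def2-SVP lowers the barrier, counted from the reactant at its lowest located minimum, by 3.3 kcal/mol, both in electronic energy in the gas phase. And for the fifth, set against B3LYP-D3(BJ)/def2-SVP, ωB97X-D/def2-TZVP//B3LYP-D3(BJ)/def2-SVP lowers the barrier, counted from the reactant at its lowest located minimum, by 1.4 kcal/mol, both in electronic energy in the gas phase.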